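In `O=[c:8]1[o:2][c:6](-c2ccccc2)[n:7][n:3]1-c1cc(F)cc(F)c1>>O=[C:8]=[O:2].Fc1cc(F)cc([N-:3][N+:7]#[C:6]c2ccccc2)c1` two bonds have to break, C6-O2 and N3-C8, and no new bond forms. As drawn, from left to right, this step is a loss of carbon dioxide from a 1,3,4-oxadiazol-2(3H)-one to a nitrile imine. The five-membered ring holds O2, C6, N7, N3 and C8; C8 carries the exocyclic oxygen, C6 the phenyl group and N3 the difluorophenyl group. C8 leaves the ring with O2 and the exocyclic oxygen, and C8-O2 rises to a double bond. The remaining chain runs from N3 through N7 to C6, with a formal negative charge on N3, a formal positive charge on N7, and C6-N7 drawn as a triple bond.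

One saddle point lies between these structures, but what number belongs to it? How high is it as a bare electronic energy, where does it stand in the other kinds of energy, and how far does it move at other levels of theory on the same geometries?

Unless something else is named, an energy here is an electronic energy at ωB97M-V/def2-TZVP on geometries from B3LYP-D3(BJ)/def2-SVP in the gas phase, and a barrier is counted from the reactant at its lowest located minimum. For this saddle point the calculation arrives at a barrier of 59.6 kcal/mol in electronic energy above the reactant at its lowest located minimum at ωB97M-V/def2-TZVP//B3LYP-D3(BJ)/def2-SVP in the gas phase. The next kind of energy places the step at a barrier of 56.3 kcal/mol in electronic energy with zero-point energy above the reactant at its lowest located minimum at ωB97M-V/def2-TZVP//B3LYP-D3(BJ)/def2-SVP in the gas phase. Beside this barrier stands a shift: going from electronic energy to electronic energy with zero-point energy at B3LYP-D3(BJ)/def2-SVP in the gas phase lowers the barrier, counted from the reactant at its lowest located minimum, by 3.3 kcal/mol. Enthalpy comes next, with a barrier of 57.1 kcal/mol in enthalpy above the reactant at its lowest located minimum at ωB97M-V/def2-TZVP//B3LYP-D3(BJ)/def2-SVP in the gas phase. Here too there is a companion figure: going from electronic energy to enthalpy at B3LYP-D3(BJ)/def2-SVP in the gas phase lowers the barrier, counted from the reactant at its lowest located minimum, by 2.5 kcal/mol. Free energy then gives a barrier of 54.4 kcal/mol in free energy (harmonic, 1 atm) above the reactant at its lowest located minimum at ωB97M-V/def2-TZVP//B3LYP-D3(BJ)/def2-SVP in the gas phase. For the same kind of energy, going from electronic energy to free energy (harmonic, 1 atm) at B3LYP-D3(BJ)/def2-SVP in the gas phase lowers the barrier, counted from the reactant at its lowest located minimum, by 5.2 kcal/mol. The treatment of the low modes is the next choice, and it yields a barrier of 55.2 kcal/mol in free energy (low modes after Grimme, 1 atm) above the reactant at its lowest located minimum at ωB97M-V/def2-TZVP//B3LYP-D3(BJ)/def2-SVP in the gas phase. In the matching comparison, going from electronic energy to free energy (low modes after Grimme, 1 atm) at B3LYP-D3(BJ)/def2-SVP in the gas phase lowers the barrier, counted from the reactant at its lowest located minimum, by 4.5 kcal/mol.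

A free energy for dissolved species refers to a standard state, the fixed concentration at which each species is taken to be present. With that choice made, the harmonic treatment yields a barrier of 54.4 kcal/mol in free energy (harmonic, 1 M) above the reactant at its lowest located minimum at ωB97M-V/def2-TZVP//B3LYP-D3(BJ)/def2-SVP in the gas phase. The treatment of the low modes yields a barrier of 55.2 kcal/mol in free energy (low modes after Grimme, 1 M) above the reactant at its lowest located minimum at ωB97M-V/def2-TZVP//B3LYP-D3(BJ)/def2-SVP in the gas phase.

What do other levels of theory give for the same structures? On the geometries optimised at B3LYP-D3(BJ)/def2-SVP, the saddle point's and those of the minima on both sides, the barrier in electronic energy above the reactant at its lowest located minimum in the gas phase comes to 53.0 kcal/mol at B3LYP-D3(BJ)/def2-SVP, 53.6 kcal/mol at B3LYP/6-31G(d), 53.8 kcal/mol at B3LYP-D3(BJ)/6-31G(d), 61.0 kcal/mol at ωB97X-D/def2-SVP and 59.6 kcal/mol at ωB97M-V/def2-TZVP. Set against the geometry's own level, going from B3LYP-D3(BJ)/def2-SVP to B3LYP/6-31G(d)//B3LYP-D3(BJ)/def2-SVP, in electronic energy in the gas phase, moves the barrier, counted from the reactant at its lowest located minimum, by 0.6 kcal/mol, which counts as about the same. In the second comparison, going from B3LYP-D3(BJ)/def2-SVP to B3LYP-D3(BJ)/6-31G(d)//B3LYP-D3(BJ)/def2-SVP, in electronic energy in the gas phase, moves the barrier, counted from the reactant at its lowest located minimum, by 0.7 kcal/mol, which counts as about the same. In the third, going from B3LYP-D3(BJ)/def2-SVP to ωB97X-D/def2-SVP//B3LYP-D3(BJ)/def2-SVP, in electronic energy in the gas phase, raises the barrier, counted from the reactant at its lowest located minimum, by 7.9 kcal/mol.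

Where does the step lead? It carries a reaction energy of 35.6 kcal/mol in electronic energy between the minima at the two ends of the path at B3LYP-D3(BJ)/def2-SVP in the gas phase. It also carries a reaction energy of 42.0 kcal/mol in electronic energy between the minima at the two ends of the path at ωB97M-V/def2-TZVP//B3LYP-D3(BJ)/def2-SVP in the gas phase.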